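`CC(C)(C)C=[C:4]=[O:9].C[C:6](Cl)=[C:8]=O`

The bonds to make, C6-C4 and C8-O9, and the double bonds to give up, C6-C8 and C4-O9, all carry their atom labels in this drawing: `CC(C)(C)C=[C:4]=[O:9].C[C:6](Cl)=[C:8]=O>>CC(C)(C)/C=[C:4]1\[O:9][C:8](=O)[C@@:6]1(C)Cl`. As drawn, from left to right, this step is a [2+2] cycloaddition of two ketenes to a 4-alkylidene beta-lactone (the diketene type). On the left, `CC(C)(C)C=[C:4]=[O:9]` is a ketene with a tert-butyl group on the carbon next to C4; C4 is its central carbon, double-bonded to that carbon and to O9. Beside it, `C[C:6](Cl)=[C:8]=O` is a ketene whose end carbon C6 carries a methyl group and a chlorine atom; C8 is its central carbon, double-bonded to C6 and to a terminal oxygen. On the right stands one molecule, `CC(C)(C)/C=[C:4]1\[O:9][C:8](=O)[C@@:6]1(C)Cl`, with a four-membered ring. C6-C4 forms between the chlorine-bearing carbon and the central carbon of the tert-butyl ketene. C8-O9 closes the ring, from the oxygen of that same ketene to the central carbon of the chlorinated one. C6-C8 drops to a single bond, and C4-O9 drops to a single bond. In the product, C6 is a stereocentre as drawn, bearing the methyl group, the chlorine atom, C4 and C8. C8 carries a carbonyl oxygen, and C4 carries an exocyclic double bond to the carbon with the tert-butyl group. Electronic energies in the gas phase are used throughout; one set of geometries, optimised at B3LYP-D3(BJ)/def2-SVP, serves both levels; each reaction energy is taken between the separate, relaxed molecules of the two sides. This step's reaction energy is -34.4 kcal/mol at B3LYP-D3(BJ)/def2-SVP and -27.7 kcal/mol at B3LYP-D3(BJ)/def2-TZVP; the shift is +6.7 kcal/mol. Within the class, over 134 counted steps, the shift has a median of +6.4 kcal/mol, eight of ten from +5.9 kcal/mol to +7.2 kcal/mol; among those counted, this step lies inside that span. For a further step in this class, its reaction energy at B3LYP-D3(BJ)/def2-SVP plus 6.4 kcal/mol stands for the one at B3LYP-D3(BJ)/def2-TZVP, with a margin of 0.8 kcal/mol, that span's farthest reach from its median; that margin is on the change of level alone. On this step: -34.4 kcal/mol plus 6.4 kcal/mol gives -28.0 kcal/mol, where B3LYP-D3(BJ)/def2-TZVP gives -27.7 kcal/mol, a gap of 0.3 kcal/mol, inside the margin. This step's reaction energy is better taken from ωB97M-V/def2-TZVP, which on the same geometries gives -34.8 kcal/mol.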